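Bonds to track in `CC(=O)N[C@@]1(C)C[C@@H:7]2[CH:9]=[CH:3][C@H:4]1[C:1](=O)[O:2]2>>O=[C:1]=[O:2].CC(=O)N[C@@]1(C)C[CH:7]=[CH:9][CH:3]=[CH:4]1`: C4-C1 and C7-O2 break. Both belong to the bridge of the bicycle: C1 carries the carbonyl oxygen and is joined to O2, and O2 is joined to C7. That bridge leaves as `O=[C:1]=[O:2]`. The remaining ring, `CC(=O)N[C@]1(C)[CH:4]=[CH:3][CH:9]=[CH:7]C1`, has six carbons. In that ring, C4-C3 and C9-C7 each rise to a double bond, and C3-C9 drops to a single bond. In the departing fragment, O2-C1 rises to a double bond. The carbon carrying the amide nitrogen and the methyl group stands next to C4.

The step drawn here, read from left to right, is a retro-Diels-Alder loss of carbon dioxide from the bicyclic adduct of a 2-pyrone and an alkene.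

Questions for later me: how high is the saddle point on this path? What number do I quote for it when the kind of energy changes? And where does the step end?

Convention, once: unless something else is named, an energy here is an electronic energy at ωB97M-V/def2-TZVP on geometries from B3LYP-D3(BJ)/def2-SVP in the gas phase, and a barrier is counted from the minimum at the reactant end of the path. The calculation finds a barrier in electronic energy above the minimum at the reactant end of the path at ωB97M-V/def2-TZVP//B3LYP-D3(BJ)/def2-SVP in the gas phase that comes to 36.6 kcal/mol.

Now up the ladder, one kind at a time. Zero-point energy comes in with a barrier in electronic energy with zero-point energy above the minimum at the reactant end of the path at ωB97M-V/def2-TZVP//B3LYP-D3(BJ)/def2-SVP in the gas phase that comes to 34.0 kcal/mol. The next rung is enthalpy, with a barrier in enthalpy above the minimum at the reactant end of the path at ωB97M-V/def2-TZVP//B3LYP-D3(BJ)/def2-SVP in the gas phase that comes to 34.3 kcal/mol. Free energy is the rung after that, and here the saddle point stands at a barrier in free energy (harmonic, 1 atm) above the minimum at the reactant end of the path at ωB97M-V/def2-TZVP//B3LYP-D3(BJ)/def2-SVP in the gas phase that comes to 33.7 kcal/mol. For the correction on its own, going from electronic energy to free energy (harmonic, 1 atm) at B3LYP-D3(BJ)/def2-SVP in the gas phase lowers the barrier, counted from the minimum at the reactant end of the path, by 2.9 kcal/mol. Treating the low modes the Grimme way gives a barrier in free energy (low modes after Grimme, 1 atm) above the minimum at the reactant end of the path at ωB97M-V/def2-TZVP//B3LYP-D3(BJ)/def2-SVP in the gas phase that comes to 33.7 kcal/mol.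

One more choice remains. The standard state of a free energy fixes the reference concentration at which each dissolved species is counted. Moving to the molar convention gives a barrier in free energy (harmonic, 1 M) above the minimum at the reactant end of the path at ωB97M-V/def2-TZVP//B3LYP-D3(BJ)/def2-SVP in the gas phase that comes to 33.7 kcal/mol. With both changes in place, the entry for my notes is a barrier in free energy (low modes after Grimme, 1 M) above the minimum at the reactant end of the path at ωB97M-V/def2-TZVP//B3LYP-D3(BJ)/def2-SVP in the gas phase that comes to 33.7 kcal/mol.

Last question: the far end of the path. The step has a reaction energy of -3.6 kcal/mol in electronic energy between the minima at the two ends of the path at ωB97M-V/def2-TZVP//B3LYP-D3(BJ)/def2-SVP in the gas phase. The step also has a reaction energy of -7.5 kcal/mol in electronic energy between the minima at the two ends of the path at B3LYP-D3(BJ)/def2-SVP in the gas phase.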